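`N#C[c:3]1cc[c:8]([O:7][CH2:9][CH:6]=[CH2:5])[cH:10][cH:11]1`

Six atoms make up the ring in which the bonds change: O7, C9, C6, C5, C10 and C8. In the reactant `N#C[c:3]1cc[c:8]([O:7][CH2:9][CH:6]=[CH2:5])[cH:10][cH:11]1` the chain runs from the ring carbon C8 through O7 and C9 to C6 and the terminal C5, and C10 is the ring carbon next to C8. The ring of reacting atoms is closed where C10-C5 forms.

What has to change around it? O7-C9 breaks. C8-O7 rises to a double bond, and C9-C6 rises to a double bond, while C6-C5 drops to a single bond. The product `N#C[C:3]1=[CH:11][C@@H:10]([CH2:5][CH:6]=[CH2:9])[C:8](=[O:7])C=C1` carries the allyl group on C10 and a carbonyl group at C8. The transition state has the boat shape.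

How high is the saddle point above the reactant? That question needs a convention, and here the level is ωB97M-V/def2-TZVP//B3LYP-D3(BJ)/def2-SVP in the gas phase and the energies are given in electronic energy, unless something else is named; a barrier is counted from the reactant at its lowest located minimum. The calculation gives a barrier of 45.2 kcal/mol in electronic energy above the reactant at its lowest located minimum at ωB97M-V/def2-TZVP//B3LYP-D3(BJ)/def2-SVP in the gas phase.

What does the zero-point energy do to this number? According to the calculation, going from electronic energy to electronic energy with zero-point energy lowers the barrier, counted from the reactant at its lowest located minimum, by 1.9 kcal/mol.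

What comes next? The enthalpy of activation is the difference in enthalpy between the transition state and the reactant, that is, the electronic energy difference with the zero-point and thermal terms of both added. For this step the calculation gives a barrier of 43.1 kcal/mol in enthalpy above the reactant at its lowest located minimum at ωB97M-V/def2-TZVP//B3LYP-D3(BJ)/def2-SVP in the gas phase.

And the free energy? With all modes treated as harmonic, the calculation gives a barrier of 44.1 kcal/mol in free energy (harmonic, 1 atm) above the reactant at its lowest located minimum at ωB97M-V/def2-TZVP//B3LYP-D3(BJ)/def2-SVP in the gas phase.

Does the level of theory matter on one and the same geometry? In the calculations, the same saddle point gives a barrier in electronic energy above the reactant at its lowest located minimum in the gas phase of 38.2 kcal/mol at B3LYP-D3(BJ)/def2-SVP, 42.0 kcal/mol at PBE0-D3(BJ)/def2-SVP, 40.4 kcal/mol at PBE0-D3(BJ)/def2-TZVP and 45.2 kcal/mol at ωB97M-V/def2-TZVP. Against the level of the geometry itself, going from B3LYP-D3(BJ)/def2-SVP to PBE0-D3(BJ)/def2-SVP//B3LYP-D3(BJ)/def2-SVP, in electronic energy in the gas phase, raises the barrier by 3.9 kcal/mol. With the triple-zeta basis set, going from B3LYP-D3(BJ)/def2-SVP to PBE0-D3(BJ)/def2-TZVP//B3LYP-D3(BJ)/def2-SVP, in electronic energy in the gas phase, raises the barrier by 2.2 kcal/mol.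

Which number remains when the low modes are treated separately and the standard state is changed? The calculation then gives a barrier of 43.7 kcal/mol in free energy (low modes after Grimme, 1 M) above the reactant at its lowest located minimum at ωB97M-V/def2-TZVP//B3LYP-D3(BJ)/def2-SVP in the gas phase.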